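I start with the groups around the reacting atoms in `C/[N:7]=[CH:4]/[O:5][c:6]1ncc(-c2ccccc2F)cn1>>C[N:7]([CH:4]=[O:5])[c:6]1ncc(-c2ccccc2F)cn1`. N7 carries a methyl group and is double-bonded to C4. C4 carries one hydrogen and is bonded to O5. O5 links C4 to C6. C6 belongs to a six-membered ring and has a ring nitrogen on each side. Across that ring from C6 stands a fluorophenyl group.

Now the bonds. C6-N7 forms. C6-O5 breaks. O5-C4 rises to a double bond. C4-N7 drops to a single bond. The methyl group stays on N7, and C4 keeps its hydrogen. The step drawn here, read from left to right, is a Chapman rearrangement.

Two questions are open. How high is the saddle point of this step? How far does that number differ from one level to another? I take one set of structures: the saddle point and the minima on both sides, optimised at B3LYP-D3(BJ)/def2-SVP. Every other level is a single point on those structures.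

The setting, unless another is named: electronic energy, B3LYP-D3(BJ)/def2-SVP, the gas phase, with a barrier measured from the reactant at its lowest located minimum. For the step itself, the calculation gives a barrier of 33.6 kcal/mol at B3LYP-D3(BJ)/def2-SVP in the gas phase, in electronic energy, above the reactant at its lowest located minimum. The whole step comes with a -28.3 kcal/mol reaction energy at B3LYP-D3(BJ)/def2-SVP in the gas phase, in electronic energy, between the reactant and the product, each at its lowest located minimum.

I hold the structures and change the level. I take PBE0-D3(BJ)/def2-SVP next. What barrier comes out? This single point yields a barrier of 31.3 kcal/mol at PBE0-D3(BJ)/def2-SVP//B3LYP-D3(BJ)/def2-SVP in the gas phase, in electronic energy, above the reactant at its lowest located minimum. And the reaction energy? The step now carries a -29.6 kcal/mol reaction energy at PBE0-D3(BJ)/def2-SVP//B3LYP-D3(BJ)/def2-SVP in the gas phase, in electronic energy, between the reactant and the product, each at its lowest located minimum. I note the shift. In electronic energy in the gas phase, the change from B3LYP-D3(BJ)/def2-SVP to PBE0-D3(BJ)/def2-SVP//B3LYP-D3(BJ)/def2-SVP lowers the barrier, counted from the reactant at its lowest located minimum, by 2.3 kcal/mol.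

On to M06-2X/6-31G(d). What does it make of the same saddle point? I get a barrier of 37.3 kcal/mol at M06-2X/6-31G(d)//B3LYP-D3(BJ)/def2-SVP in the gas phase, in electronic energy, above the reactant at its lowest located minimum. The two ends of the step stand apart by a -25.1 kcal/mol reaction energy at M06-2X/6-31G(d)//B3LYP-D3(BJ)/def2-SVP in the gas phase, in electronic energy, between the reactant and the product, each at its lowest located minimum. Now the shift. In electronic energy in the gas phase, the change from B3LYP-D3(BJ)/def2-SVP to M06-2X/6-31G(d)//B3LYP-D3(BJ)/def2-SVP raises the barrier, counted from the reactant at its lowest located minimum, by 3.7 kcal/mol.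

Three levels remain, and I take them one basis set after another. I begin with ωB97X-D/def2-SVP. The saddle point comes out with a barrier of 33.8 kcal/mol at ωB97X-D/def2-SVP//B3LYP-D3(BJ)/def2-SVP in the gas phase, in electronic energy, above the reactant at its lowest located minimum. The step ends with a -28.9 kcal/mol reaction energy at ωB97X-D/def2-SVP//B3LYP-D3(BJ)/def2-SVP in the gas phase, in electronic energy, between the reactant and the product, each at its lowest located minimum. I write down the shift. In electronic energy in the gas phase, the change from B3LYP-D3(BJ)/def2-SVP to ωB97X-D/def2-SVP//B3LYP-D3(BJ)/def2-SVP moves the barrier, counted from the reactant at its lowest located minimum, by 0.2 kcal/mol: the two values count as about the same.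

Then ωB97X-D/6-311+G(d,p). What barrier stands here? I find a barrier of 34.2 kcal/mol at ωB97X-D/6-311+G(d,p)//B3LYP-D3(BJ)/def2-SVP in the gas phase, in electronic energy, above the reactant at its lowest located minimum. The product end brings a -27.0 kcal/mol reaction energy at ωB97X-D/6-311+G(d,p)//B3LYP-D3(BJ)/def2-SVP in the gas phase, in electronic energy, between the reactant and the product, each at its lowest located minimum. And the shift? In electronic energy in the gas phase, the change from B3LYP-D3(BJ)/def2-SVP to ωB97X-D/6-311+G(d,p)//B3LYP-D3(BJ)/def2-SVP moves the barrier, counted from the reactant at its lowest located minimum, by 0.6 kcal/mol: the two values count as about the same.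

One level is left, ωB97X-D/def2-TZVP. Its single point yields a barrier of 34.8 kcal/mol at ωB97X-D/def2-TZVP//B3LYP-D3(BJ)/def2-SVP in the gas phase, in electronic energy, above the reactant at its lowest located minimum. For the whole step I have a -25.7 kcal/mol reaction energy at ωB97X-D/def2-TZVP//B3LYP-D3(BJ)/def2-SVP in the gas phase, in electronic energy, between the reactant and the product, each at its lowest located minimum. One shift remains to write down. In electronic energy in the gas phase, the change from B3LYP-D3(BJ)/def2-SVP to ωB97X-D/def2-TZVP//B3LYP-D3(BJ)/def2-SVP raises the barrier, counted from the reactant at its lowest located minimum, by 1.2 kcal/mol.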